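`C[C:5]1=[CH:4][CH:2]=[C:12](c2ccccn2)[CH2:9][CH2:10]1.[CH:3]#[CH:13]`

Notes on this one, for later. H9-C3 and H10-C13 have to form; H9-C9 and C10-H10 have to break. The reaction as drawn: `C[C:5]1=[CH:4][CH:2]=[C:12](c2ccccn2)[CH2:9][CH2:10]1.[CH:3]#[CH:13]>>C[c:5]1[cH:4][cH:2][c:12](-c2ccccn2)[cH:9][cH:10]1.[CH2:3]=[CH2:13]`. As drawn, from left to right, this step is a transfer of two hydrogens from a cyclohexadiene to an alkyne, drawn as one step.

Reading the structures. The ring of `C[C:5]1=[CH:4][CH:2]=[C:12](c2ccccn2)[CH2:9][CH2:10]1` has six carbons and carries a methyl group and a pyridine ring. The methyl group is on C5 and the pyridine ring is on C12. C9 and C10 are the two saturated ring carbons, bonded to each other, with C9 next to C12 and C10 next to C5. H9 is bonded to C9 and H10 to C10, so the two hydrogens that move start on neighbouring carbons. The drawn double bonds of that ring are C5-C4 and C2-C12, with a single bond C4-C2 between them. On the other side, C3-C13 is a triple bond in `[CH:3]#[CH:13]` and a double bond in `[CH2:3]=[CH2:13]`, with the former H9 on C3 and the former H10 on C13. The ring of `Cc1ccc(-c2ccccn2)cc1` is a benzene ring that keeps both groups.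

For the numbers, here the level is B3LYP-D3(BJ)/def2-SVP in the gas phase, energies are told in electronic energy and a barrier is measured from the complex of the two partners, save where something else is named. For the bonds, the bond orders are of Wiberg's kind, in the IAO basis and the charges are IAO charges.

Start with H9 and H10 and the four bonds around them: 6% of the way along the stretch of the path in which the bonds change, the electronic energy at B3LYP-D3(BJ)/def2-SVP in the gas phase lies 15.3 kcal/mol above the complex of the two partners; H9-C3 measures 1.88 Å (bond order 0.06), H10-C13 measures 1.91 Å (0.06), H9-C9 measures 1.10 Å (0.87), C10-H10 measures 1.11 Å (0.88).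

Where does the transition state lie? The transition state comes at 49% of the stretch of the path in which the bonds change. How high is that point? The calculation gives a barrier of 28.2 kcal/mol at B3LYP-D3(BJ)/def2-SVP in the gas phase, in electronic energy, above the complex of the two partners. Computed alongside it is a barrier of 37.1 kcal/mol at ωB97M-V/def2-TZVP//B3LYP-D3(BJ)/def2-SVP in the gas phase, in electronic energy, above the complex of the two partners. How far have the bond changes come at that point? Judged by how far the bond changes have come at the transition state, 35% on average (under 40% early, over 60% late), the transition state is early; the per cent of the stretch says where it lies on the way, which is another measure.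

Do H9-C3 and H10-C13 change together, or one after the other? Along the path H9-C3 and H10-C13 change together. And H9-C9 and C10-H10? Along the path H9-C9 and C10-H10 change together. Which of those two stands further along at the transition state? H9-C9 and C10-H10 are about equally far along at the transition state. Along the path the bonds change in one stage.

Where is H9 halfway across, judged by its two bonds? H9-C9 is half changed at 55% of the stretch of the path in which the bonds change, and H9-C3 is half changed at 56% of that stretch. On H10, C10-H10 is half changed at 56% of that stretch, and H10-C13 is half changed at 56% of that stretch.

Now the other side of the transition state. Look again at H9 and H10, this time from C3 and C13: 97% of the way along the stretch of the path in which the bonds change, the electronic energy at B3LYP-D3(BJ)/def2-SVP in the gas phase lies 27.9 kcal/mol below the complex of the two partners; H9-C3 measures 1.08 Å (bond order 0.89), H10-C13 measures 1.09 Å (0.90), H9-C9 measures 1.81 Å (0.05), C10-H10 measures 1.85 Å (0.05). At 97% of that stretch the path is not yet at its end: the energy there lies 22.5 kcal/mol above the minimum at the product end of the path. The calculation gives a reaction energy of -50.4 kcal/mol at B3LYP-D3(BJ)/def2-SVP in the gas phase, in electronic energy, between the minima at the two ends of the path.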